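Notes to self, the substrate and the cyclohexanone proline enamine as drawn: `c1(Nc2ccccc2)oc2ccc(cc2c(=O)c1[CH:2]=[O:5])Cl.C1CC[C@@H]([C:11](=O)[OH:8])[N:1]1[C:6]1CCCC[CH:7]=1>>Clc1ccc2c(c1)c(=O)c(c(Nc1ccccc1)o2)[C@H:2]([C@H:7]1/[C:6](CCCC1)=[N+:1]1/[C@H]([C:11](=O)[O-:8])CCC1)[OH:5]`.

The forecaster pictured C7 attacking C2 with the acid handing H8 to O5 in a single cyclic transition state. It reasoned that N1 would push electron density through C6 into C7 and become an iminium center. The forecaster thought the ring around the aldehyde would activate it. It reasoned that the anilino group would temper that effect. The forecaster argued that separated charges would find nothing to stabilize them in the gas phase. It concluded that the carbon-carbon bond formation should be closely accompanied by proton transfer. It judged that this help would keep the barrier in check. It also assumed that the partners would sit preorganized before reaction. The substituted aldehyde and the cyclohexene ring were thought to add some cost on the other side.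

The forecaster expected the proton to be in mid-flight at the transition state. It reasoned that a strongly basic alkoxide at O5 would pull H8 off the acid. It also reasoned that the carboxylate would be a better home for the charge only once the iminium had developed. The forecaster concluded that H8 would be nearly shared between O8 and O5, with H8-O8 stretched and H8 slightly closer to O8.

Now the drawing itself, read plainly. In the reactants C2 carries a double bond to O5, C6 carries a double bond to C7, and H8 sits on O8 of the acid group. In the product C2 and C7 are bonded, the former H8 sits on O5, N1 carries a positive formal charge and a double bond to C6, and O8 carries a negative charge. Two bonds form, C2-C7 and O5-H8, and H8-O8 breaks.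

The step is an addition of a proline enamine to an aldehyde.

Both energies and geometries were taken from a neural network potential named OrbMol v2.

Convention for these notes: gas-phase free energy (298 K, 1 atm, low modes treated after Grimme) is meant, measured from the complex of both partners.

How high is the climb? The calculation lands on a 16.3 kcal/mol barrier. The blind forecast of 13.0 kcal/mol for the barrier turned out 3.3 kcal/mol too low. A single conformer and arrangement of the partners was followed, and a lower one is not ruled out.

The energy balance of the step comes to a reaction energy of 4.1 kcal/mol between the minima at either end.

On to the geometry. Bond orders are of Wiberg's kind, computed with GFN2-xTB.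

The new carbon-carbon contact shows C2-C7 at 1.94 Å at the transition state, set against C2-C7 measuring 1.56 Å at the end of the path. Around the enamine carbons the bond orders give C2-C7 with a bond order of 0.46 in the transition structure, beside C6-C7 with a bond order of 1.30 and N1-C6 with a bond order of 1.37. On the aldehyde and acid oxygens the computed structure has O5-C2 with a bond order of 1.33 and O8-C11 with a bond order of 1.23.

Now the proton. Its two bond orders are O5-H8 with a bond order of 0.14 and H8-O8 with a bond order of 0.70. For O5 the computed structure has O5-H8 of length 1.54 Å in the transition state. The forecast of 1.26 Å for O5-H8 lay 0.28 Å too short. The product has O5-H8 at 0.99 Å at the product end of the path.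

On the acid side, the reactant has an H8-O8 separation of 0.98 Å at the path's start, and the saddle point has H8-O8 at 1.02 Å at the saddle point. The forecast of 1.18 Å for H8-O8 came out 0.16 Å too long. The potential stands in for ωB97M-V/def2-TZVPD. The energy of the saddle point was lowered by three tenths of a kcal/mol, a correction fitted to DFT on similar steps. Not drawn is a hydrogen bond at all three points, from a hydrogen on nitrogen of the substrate to O5.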